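Question: for the loss of formic acid from `O=COCCCCl`, what did a forecast made from the structures alone commit to, and what does the calculation give on each item?

The forecaster could see the drawn structures, the list of bonds that change, the method and the medium. It could see no energy, no length and no bond order. The labelled reaction is `ClC[CH2:7][CH2:4][O:3][CH:2]=[O:1]>>[OH:1][CH:2]=[O:3].ClC[CH:7]=[CH2:4]`. In the reactant, C7 carries H7 and a chloromethyl group and is joined to C4. C4 is bound to O3, O3 to the formyl carbon C2, and C2 bears the carbonyl oxygen O1. The bond H7-O1 forms. The bond H7-C7 breaks, and the bond C4-O3 breaks. The products are `O=CO` and `C=CCCl`. The reacting atoms form a ring of six atoms at the saddle point.

The forecaster reasoned that O1 takes H7 from C7 through this ring while the alkoxy side lets go. It reasoned that eliminations of this type need considerable heating, so the climb should be that of a simple primary alkyl formate. The forecaster thought that the chloromethyl group would make H7 slightly more acidic and so help the transfer. It thought that the same group would destabilise a partial positive charge growing on C4. The forecaster judged that the two effects would roughly cancel, and it expected a barrier a shade below that of the unsubstituted propyl ester. For the geometry, the migrating hydrogen was expected roughly midway between its two heavy atoms, somewhat closer to the carbon that it leaves. The carbon-oxygen bond was expected to be stretched well beyond its reactant value. The forecaster reasoned that the alkene and the acid would still be unfinished at that point, so it expected a central transition state.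

Now the calculated geometry, beginning with the hydrogen. The optimised reactant has H7-C7 at 1.10 Å at the reactant end of the path, and the saddle point has H7-C7 at 1.37 Å at the transition state. On this distance, the forecast of 1.35 Å for H7-C7 came out 0.02 Å too short, which counts as a hit. On the other side of the hydrogen stands H7-O1 at 1.26 Å. The hydrogen thus lies closer to the oxygen, so the guess that it would be somewhat closer to the carbon does not hold. The heavy-atom bond starts with C4-O3 at 1.44 Å at the reactant end of the path and reaches C4-O3 at 1.96 Å at the transition state. The forecast of 2.05 Å for C4-O3 came out 0.09 Å too long, which counts as a hit.

The motion across the saddle point belongs to a single imaginary frequency of 1599i cm-1. In it, H7-C7 makes up 50% of the stretching of the three forming and breaking bonds in the imaginary mode, H7-O1 makes up 49% of the stretching of the three forming and breaking bonds in the imaginary mode, and C4-O3 makes up 1% of the stretching of the three forming and breaking bonds in the imaginary mode.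

The next question is how high the saddle point lies. For the energies, the level is ωB97M-V/def2-TZVP//B3LYP-D3(BJ)/def2-SVP in the gas phase and the energies are given in free energy (harmonic, 1 M), unless something else is named; a barrier is counted from the minimum at the reactant end of the path. The calculation finds a 47.9 kcal/mol barrier in free energy (harmonic, 1 M) above the minimum at the reactant end of the path at ωB97M-V/def2-TZVP//B3LYP-D3(BJ)/def2-SVP in the gas phase. As to the height, the blind forecast of 44.0 kcal/mol for the barrier in free energy (harmonic, 1 M) above the minimum at the reactant end of the path at ωB97M-V/def2-TZVP//B3LYP-D3(BJ)/def2-SVP in the gas phase came out 3.9 kcal/mol too low. The two ends of the path are linked by a reaction energy in free energy (harmonic, 1 M) between the minima at the two ends of the path at ωB97M-V/def2-TZVP//B3LYP-D3(BJ)/def2-SVP in the gas phase that comes to 8.9 kcal/mol.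

What remains is where on the way from reactant to products the saddle point stands. Here charges are IAO charges and bond orders are Wiberg bond orders in the IAO basis, at B3LYP-D3(BJ)/def2-SVP. In these terms H7-O1 has covered 51% of the way to its product bond order at the transition state, H7-C7 has covered 57% of the way to its product bond order, and C4-O3 has covered 57% of the way to its product bond order. On average the three forming and breaking bonds stand at 55% of their change in bond order, and the ring shows a synchronicity of 0.97 at the transition state. Regarding the position, the blind forecast that the transition state would be central holds: this is a central transition state.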